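Bonds to make and break, labels as in `CCO[CH2:9][C:4](=O)[CH:5]=[N+:2]=[N-:6]>>CCO[CH2:9][CH:5]=[C:4]=O.[N:2]#[N:6]`: C9-C5 forms, C9-C4 breaks, C5-N2 breaks. The step drawn here, read from left to right, is a Wolff rearrangement.

The reactant is `CCO[CH2:9][C:4](=O)[CH:5]=[N+:2]=[N-:6]`, an open-chain diazo ketone with no ring in it. Walking along the chain: an ethoxy group sits on the methylene carbon C9, C9 is bonded to the carbonyl carbon C4, and C4 is bonded to C5, which carries the diazo unit. C5 bears one hydrogen, and its other two neighbours are C4 and N2. C4 bears the carbonyl oxygen, and its other two neighbours are C9 and C5. In the diazo unit, N2 is the inner nitrogen, with the formal plus charge, and N6 is the outer one, with the formal minus charge.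

The migrating carbon is C9, and it carries its ethoxy group and two hydrogens along unchanged. The bond to its new partner comes at C5, the carbon that loses its nitrogen in the same step. C5-N2 is drawn as a double bond, and all of it goes. C4-C5 is drawn as a single bond and rises to a double bond. N2-N6 is drawn as a double bond and rises to a triple bond, and these two atoms depart as `N#N`, with both formal charges gone.

The organic product is the ketene `CCO[CH2:9][CH:5]=[C:4]=O`. What is new in it: C5 now bears C9 and keeps its hydrogen, and C4 bears just the oxygen and C5, with a double bond to each.

Geometries from B3LYP-D3(BJ)/def2-SVP; on them electronic energies in the gas phase, barriers from the reactant at its lowest located minimum. Between B3LYP/def2-SVP and B3LYP-D3(BJ)/def2-SVP this step's barrier moves by -0.5 kcal/mol: from 45.6 kcal/mol to 45.1 kcal/mol. Among the 101 steps of its class computed alike the median move is 0.0 kcal/mol; between -0.7 kcal/mol and +0.8 kcal/mol lie eight of ten: this step lies inside that span. A small median move, 0.0 kcal/mol: what counts on a next step of this class computed alike is the allowance, 0.8 kcal/mol around the barrier at B3LYP/def2-SVP with the median added: it held in eight of ten or more of these steps. This step's own sum, 45.6 kcal/mol, misses its barrier at B3LYP-D3(BJ)/def2-SVP by 0.5 kcal/mol: within the allowance; taken as it is, the barrier at B3LYP/def2-SVP misses that at B3LYP-D3(BJ)/def2-SVP by 0.5 kcal/mol; this step is itself among the 101 steps counted.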